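The forecaster looked at two molecules on the page and thought at once about where their hydrogens would go. The page carries this step: `COC[NH2+:6][BH3-:4].COC[N:7]=[CH2:5]>>COC[NH:6][BH2:4].COC[NH:7][CH3:5]`. The step drawn here, read from left to right, is a transfer of two hydrogens from an amine borane to an imine. Partner A is `[BH3-:4][NH2+:6]COC`, which bears H4, B4, N6 and H6, and partner B is `[CH2:5]=[N:7]COC`, which bears C5 and N7.

Look at the atoms one at a time, the way a chemist reads any drawing. In partner A, boron B4 is bonded to nitrogen N6. B4 bears H4 and the formal minus charge, while N6 bears H6 and the formal plus charge. In partner B, C5 and N7 share a double bond. Each nitrogen carries a methoxymethyl group. Two bonds must break, B4-H4 and H6-N6, and two must form, H4-C5 and H6-N7. On the drawing, C5-N7 drops to a single bond.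

The forecaster reasoned that the charges on boron and nitrogen would cancel in the products. It reasoned that a strong carbon-hydrogen bond would replace a weaker boron-hydrogen bond. The forecaster concluded that the step should release energy. The forecaster argued that a cyclic arrangement would let the new bonds form while the old ones were only partly broken, so the transition state should sit midway along the path. It expected B4-H4 to be stretched at the transition state and still unbroken. H4-C5 should still be long at that point. The forecaster guessed one figure for each of these two distances and one for the barrier above the complex of the two partners.

The calculation locates a saddle point with a single imaginary frequency of 827i cm-1, and the path has a single stage. Start with the hydrogen on boron. Partner A begins with a B4-H4 distance of 1.23 Å at the reactant end of the path, and the saddle point has a B4-H4 distance of 1.36 Å at the transition state. The forecast of 1.38 Å for B4-H4 was 0.02 Å too long, which counts as a hit. The carbon end of that transfer finishes with an H4-C5 distance of 1.11 Å at the product end of the path, and the saddle point has an H4-C5 distance of 1.45 Å at the transition state. The forecast of 1.50 Å for H4-C5 was 0.05 Å too long, which counts as a hit. For the other hydrogen, the optimised structure has an H6-N6 distance of 1.17 Å and an H6-N7 distance of 1.46 Å. Along the path H6-N6 and H6-N7 change together.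

Distances are one yardstick and bonding is the next, and the bond orders are of Wiberg's kind, in the IAO basis and the charges are IAO charges, at B3LYP-D3(BJ)/def2-SVP. On the two bonds that break, the bond order of H6-N6 at the transition state, 0.58, and that of B4-H4, 0.55, are about the same. On the two that form, the bond order of H4-C5 at the transition state, 0.39, is larger than that of H6-N7, 0.31. Between the heavy atoms the saddle point has a C5-N7 bond order of 1.44 at the transition state and a B4-N6 bond order of 0.91. Counted as progress, B4-H4 has made 44% of its change in bond order, and H4-C5 has made 41% of its change in bond order. B4-H4 and H4-C5 are about equally far along at the transition state. On the nitrogen side, H6-N6 has made 27% of its change in bond order at the transition state, and H6-N7 has made 27% of its change in bond order. B4-H4 is further along than H6-N6 at the transition state. On average the four forming and breaking bonds stand at 35% of their change in bond order at the transition state. As to where the saddle point sits on the path, the blind forecast that the transition state would be central does not hold: this is an early transition state.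

Charge moves between the molecules too: partner A has given up 0.18 e of charge at the transition state, and partner B has taken up 0.18 e of charge at the transition state.

Now the energies: unless the sentence names something else, read every energy as electronic energy at ωB97M-V/def2-TZVP on geometries from B3LYP-D3(BJ)/def2-SVP in the gas phase and every barrier as measured from the complex of the two partners. From start to finish the path has a reaction energy that comes to -34.1 kcal/mol between the minima at the two ends of the path, in electronic energy at ωB97M-V/def2-TZVP//B3LYP-D3(BJ)/def2-SVP in the gas phase. Reshaping the molecules for the saddle point has its price, and the electronic distortion energy of partner B at B3LYP-D3(BJ)/def2-SVP in the gas phase, 15.1 kcal/mol, is smaller than that of partner A, 21.2 kcal/mol. Against that price stands an electronic interaction energy of -32.9 kcal/mol between the two distorted partners at the transition state at B3LYP-D3(BJ)/def2-SVP in the gas phase.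

Solvent is the next question for anyone planning a run. In the nonpolar case, the barrier, counted from the separated molecules, rises by 4.0 kcal/mol on the way from the gas phase into the SMD (solvation model based on density) continuum model of toluene, at B3LYP-D3(BJ)/def2-SVP, in electronic energy. For the polar case, the barrier, counted from the separated molecules, rises by 8.3 kcal/mol on the way from the gas phase into the SMD (solvation model based on density) continuum model of acetonitrile, at B3LYP-D3(BJ)/def2-SVP, in electronic energy.

Next comes the height of the climb itself, method by method. With the saddle point and the minima on both sides kept as optimised at B3LYP-D3(BJ)/def2-SVP, the barrier in electronic energy above the complex of the two partners in the gas phase comes to 12.9 kcal/mol at B3LYP-D3(BJ)/def2-SVP, 17.2 kcal/mol at B3LYP/6-31G(d), 15.5 kcal/mol at M06-2X/def2-TZVP, 10.0 kcal/mol at PBE0-D3(BJ)/def2-SVP and 18.1 kcal/mol at ωB97M-V/def2-TZVP. The blind forecast of 19.0 kcal/mol for the barrier in electronic energy above the complex of the two partners at ωB97M-V/def2-TZVP//B3LYP-D3(BJ)/def2-SVP in the gas phase was 0.9 kcal/mol too high, which counts as a hit.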